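How far along its path does the saddle point of this step lie, and where does that place the step among the others of its class?

At the reactant end of the path, before any bond has started to change, the whole step stands as drawn: `FC(F)(F)[C:7]1=[C:2](Cl)[CH2:4][C:5](=[O:6])[CH2:8]1>>[O+:6]#[C-:5].FC(F)(F)[C:7]([C:2](Cl)=[CH2:4])=[CH2:8]`. The step drawn here, read from left to right, is a cheletropic loss of carbon monoxide from a cyclic ketone to a diene.

The reactant is a single molecule, `FC(F)(F)[C:7]1=[C:2](Cl)[CH2:4][C:5](=[O:6])[CH2:8]1`. It is a five-membered ring of carbon atoms, which runs round as C7, C2, C4, C5 and C8 and closes back on C7. C5 is the ketone carbon, and it carries O6 through a double bond. It bears no other substituent. Its two ring neighbours, C4 and C8, are methylene groups. C4 is bonded to C2, C8 is bonded to C7, and C2 and C7 share the one carbon-carbon double bond of the ring. One methylene group therefore stands on each side between the ketone carbon and that double bond.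

The substituents lie on the double bond. C2 bears a chlorine atom and C7 bears a trifluoromethyl group. The two methylene groups thus differ as drawn: C4 is bonded to the carbon with the chlorine atom, and C8 to the carbon with the trifluoromethyl group.

Two bonds break, C4-C5 and C8-C5, and they are the two ring bonds at the ketone carbon. No bond forms between atoms that were apart in the reactant. C5 departs with O6, and C5-O6 rises to a triple bond as drawn. That fragment is carbon monoxide, `[C-]#[O+]`.

The four carbon atoms left behind make an open chain, C4, C2, C7, C8. In the same step C4-C2 rises to a double bond, C7-C8 rises to a double bond, and C2-C7 drops to a single bond. The chain is the diene `FC(F)(F)[C:7]([C:2](Cl)=[CH2:4])=[CH2:8]`. The chlorine atom is still on C2 and the trifluoromethyl group is still on C7, while C4 and C8 are now its two methylene ends.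

Energies are electronic, at B3LYP-D3(BJ)/def2-SVP in the gas phase, counted from the minimum at the reactant end of the path; how far a bond has come means the share made of its change in Wiberg bond order between the path's two ends. This step's barrier is 54.8 kcal/mol and its reaction energy +29.6 kcal/mol. The saddle point has C4-C5 at 2.16 Å (bond order 0.38) and C8-C5 at 2.10 Å (bond order 0.42). On the mean the two breaking bonds have come 58% of their way at the saddle point; the 333 steps of its class computed alike show a median of 58%, eight of ten between 56% and 60%: this step lies inside that span. These steps split at their median reaction energy, +28.4 kcal/mol: the less uphill half has its saddle points at a median of 57%, the other half at 58%: within a point of each other: in this class the two halves do not part; this step is of the more uphill half. Three classes, computed alike and ordered by their median reaction energies, each with that median and, behind it, the median of how far the bonds have come at its saddle points: an epoxidation of an alkene by a peracid (the Prilezhaev reaction), 120 steps: -52.6 kcal/mol, 28%; a Wolff rearrangement, 90 steps: -23.2 kcal/mol, 40%; this step's class, 333 steps: +28.4 kcal/mol, 58%. On a next step of this step's class allow for 2 points to either side of the class's median: eight of ten or more of its steps lie within that. This step's reaction energy is better taken from ωB97M-V/def2-TZVP, which on the same geometries gives +24.9 kcal/mol. At ωB97M-V/def2-TZVP the median reaction energy for this step's class would be about +24 kcal/mol in place of +28.4 kcal/mol. At ωB97M-V/def2-TZVP the median reaction energy for the Wolff rearrangement would be about -33 kcal/mol in place of -23.2 kcal/mol.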